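`CC(=O)/[CH:1]=[CH:6]/[CH2:4][SiH2:5]C>>CC(=O)[C@@H:1]([SiH2:5]C)[CH:6]=[CH2:4]`

`C[SiH2:5][CH2:4]/[CH:6]=[CH:1]/c1ccc(F)cc1>>C[SiH2:5][C@H:1](c1ccc(F)cc1)[CH:6]=[CH2:4]`

Each of the two reactions drawn here, read from left to right, is a 1,3-silyl shift of an allylsilane.

The single change between the two structures is the group on C1, an atom that gains a bond in the reaction. The acetyl member has an acetyl group there, attached through its carbonyl carbon. The 4-fluorophenyl member has a benzene ring there, with fluorine on the ring carbon opposite the point of attachment. The rest of the two drawings is identical. In each starting molecule, Si5 carries a methyl group and two hydrogens and is bonded to the methylene carbon C4; C4 is bonded to C6, and C6 is double-bonded to C1. The acetyl member starts as a ketone whose carbon-carbon double bond stands next to the carbonyl. In both members, Si5-C1 forms and Si5-C4 breaks. C6-C1 drops to a single bond and C4-C6 rises to a double bond. Each product has a terminal vinyl group, made up of C6 and C4, on C1. C1 then bears four different groups: a hydrogen, the methylsilyl group, the vinyl group and the varied group. The acetyl member gives a ketone with silicon on the carbon next to the carbonyl, and the 4-fluorophenyl member keeps its ring intact.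

No lower barrier is named where the two lie within 1.0 kcal/mol; one set of geometries, from B3LYP-D3(BJ)/def2-SVP, serves both kinds of energy, and the harmonic frequencies come from there too; every barrier below is computed at B3LYP-D3(BJ)/def2-SVP in the gas phase; either member's barrier starts from the reactant at its lowest located minimum; 298.15 K and 1 atm, ideal gas, are the conditions of the free energies.

In electronic energy the barrier is 42.2 kcal/mol for the acetyl member and 47.9 kcal/mol for the 4-fluorophenyl member: the two lie 5.7 kcal/mol apart, and the acetyl member has the lower barrier.

In free energy the calculation gives 42.4 kcal/mol for the acetyl member and 48.2 kcal/mol for the 4-fluorophenyl member, a gap of 5.8 kcal/mol with the acetyl member as the lower.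

The change from electronic energy to free energy moves the acetyl member's barrier by +0.2 kcal/mol and the 4-fluorophenyl member's by +0.3 kcal/mol; the gap, the 4-fluorophenyl member's barrier less the acetyl member's, goes from +5.7 kcal/mol to +5.8 kcal/mol: a move of 0.1 kcal/mol.

For the 245 pairs counted in this class, which 186 reactions make up, barriers move by 0.4 kcal/mol in the median, gaps by 0.3 kcal/mol, each taken without its sign; in eight of ten pairs the gap moves by 0.6 kcal/mol at most; among the 158 pairs with a called gap in electronic energy the order is the same in free energy for 145, the other way round for none and too close to call for 13; the count holds this pair too.

If a further pair of this class is in question, the gap in electronic energy carries over to free energy as it is, within 0.6 kcal/mol in eight cases of ten; against a gap's 0.3 kcal/mol, a barrier's own median move is 0.4 kcal/mol: more, but not twice as much; what is counted is how the change of the kind of energy carries through a pair, not the error of the harmonic treatment.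

Here the gap moves by 0.1 kcal/mol and so lies within the 0.6 kcal/mol that eight of ten keep; the order of the two holds, with the acetyl member the lower in electronic energy as in free energy.

How often such an estimate holds was counted on some computed cases of the class; for further cases it may hold less often.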